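`CC(=O)N(C)[C:9]1=[CH:10][C:1](=[O:7])[C:6](=[O:4])[O:8]1>>CC(=O)N(C)[C:9]([CH:10]=[C:1]=[O:7])=[O:8].[C-:6]#[O+:4]`

`Cl[C:9]1=[CH:10][C:1](=[O:7])[C:6](=[O:4])[O:8]1>>Cl[C:9]([CH:10]=[C:1]=[O:7])=[O:8].[C-:6]#[O+:4]`

Each of the two reactions drawn here, read from left to right, is a loss of carbon monoxide from a furan-2,3-dione to an alpha-oxoketene.

The single change between the two reactants is the group on C9: in the acetyl(methyl)amino member C9 carries a nitrogen bearing a methyl group and an acetyl group, and in the chloro member it carries a chlorine atom. Each reactant holds a ring of five atoms, four carbons and one oxygen. Around that ring the atoms run O8, C9, C10, C1, C6 and back to O8. C9 and C10 share the ring double bond, C1 is a ketone carbon with O7, and C6 is a carbonyl carbon with O4. In both members two bonds break, O8-C6 and C6-C1, and no bond forms between atoms that were apart. C6 leaves with O4 as carbon monoxide, and C6-O4 becomes a triple bond. O8-C9 rises to a double bond, C10-C9 drops to a single bond and C1-C10 rises to a double bond. The group stays on C9, an atom that keeps both its neighbours and stands directly beside O8, one end of a breaking bond. The other product is the alpha-oxoketene: C9 is now a carbonyl carbon with O8 and the group, joined through C10, which keeps its hydrogen, to the ketene unit of C1 and O7.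

Both levels use one set of geometries, optimised at B3LYP-D3(BJ)/def2-SVP; either member's barrier starts from the reactant at its lowest located minimum; the barriers are given in electronic energy, in the gas phase; no lower barrier is named where the two lie within 1.0 kcal/mol.

The barriers at B3LYP-D3(BJ)/def2-SVP are 23.6 kcal/mol for the acetyl(methyl)amino member and 17.6 kcal/mol for the chloro member: the chloro member has the lower barrier, by 6.0 kcal/mol.

At B3LYP-D3(BJ)/def2-TZVP the calculation gives 20.6 kcal/mol for the acetyl(methyl)amino member and 14.4 kcal/mol for the chloro member: the two lie 6.2 kcal/mol apart, and the chloro member has the lower barrier.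

Set against B3LYP-D3(BJ)/def2-SVP, B3LYP-D3(BJ)/def2-TZVP moves the acetyl(methyl)amino member's barrier by -3.0 kcal/mol and the chloro member's by -3.2 kcal/mol; the gap, the chloro member's barrier less the acetyl(methyl)amino member's, goes from -6.0 kcal/mol to -6.2 kcal/mol: a move of 0.2 kcal/mol.

For the 345 pairs counted in this class, which 238 reactions make up, barriers move by 3.4 kcal/mol in the median, gaps by 0.2 kcal/mol, each taken without its sign; in eight of ten pairs the gap moves by 0.7 kcal/mol at most; the order that is called at B3LYP-D3(BJ)/def2-SVP, in 196 pairs, stands at B3LYP-D3(BJ)/def2-TZVP in 179, is turned round in none and is too close to call in 17; the count takes in this pair too.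

Turning to a further pair of the class, carry the gap over from B3LYP-D3(BJ)/def2-SVP to B3LYP-D3(BJ)/def2-TZVP unchanged and allow 0.7 kcal/mol, which covers eight cases of ten; a barrier by itself moves by 3.4 kcal/mol in the median, at least twice as far as a gap (0.2 kcal/mol); how true either level is lies outside these numbers.

This pair's gap moves by 0.2 kcal/mol, within the allowance of 0.7 kcal/mol; the chloro member has the lower barrier at B3LYP-D3(BJ)/def2-SVP and at B3LYP-D3(BJ)/def2-TZVP alike: the order holds.

How often such an estimate holds was counted on some computed cases of the class; for further cases it may hold less often.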